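Which bonds have to be made and broken in `C[C:9]#[N+:3][N-:4][C:8](CC#N)=[CH2:7]>>C[C:9]1=[N:3][N:4]=[C:8](CC#N)[CH2:7]1`? C9-C7 is the one bond you have to make, and as drawn you break no bond outright: the other changes are changes of bond order along the chain. As drawn, from left to right, this step is a 1,5-electrocyclisation of an N-vinyl nitrile imine.

Start with the reactant, an open chain. Read along it from C9 through N3 and N4 to C8, and on to C7. What does each atom carry? C9 bears a methyl group and is tied to N3 by a triple bond. N3 has the formal positive charge, N4 beside it has the formal negative charge, and neither nitrogen bears a substituent. C8 carries the cyanomethyl group, a methylene group that ends in the cyano group, and it is joined to C7 by a double bond. C7 is a methylene end with two hydrogens.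

Where are the two reacting ends? They are C9 and C7, so a bond between them closes a ring. As C9-C7 forms, C8-C7 drops to a single bond, N4-C8 rises to a double bond, and C9-N3 goes from a triple to a double bond. Do any hydrogens move? None do, and the cyano group stands unchanged outside the reacting chain.

What is new in the product, `C[C:9]1=[N:3][N:4]=[C:8](CC#N)[CH2:7]1`? It is a neutral five-membered ring with no formal charges left, and C7 is now a ring methylene group bonded to both C8 and C9.

Electronic energies in the gas phase, barriers from the reactant at its lowest located minimum; both levels on geometries from B3LYP-D3(BJ)/def2-SVP. Between B3LYP-D3(BJ)/def2-SVP and ωB97M-V/def2-TZVP this step's barrier moves by -3.0 kcal/mol: from 19.1 kcal/mol to 16.1 kcal/mol. Over 100 steps of the class, computed alike, that change has a median of -3.4 kcal/mol; its middle eight tenths run from -4.6 kcal/mol to -2.9 kcal/mol: this step lies inside that span. The barrier at B3LYP-D3(BJ)/def2-SVP with the class's median added came within 1.2 kcal/mol of the barrier at ωB97M-V/def2-TZVP in eight of ten or more of these steps: allow for as much on a next step of the class. For this step the sum is 15.7 kcal/mol and the barrier at ωB97M-V/def2-TZVP 16.1 kcal/mol: 0.4 kcal/mol apart, within the allowance; taken as it is, the barrier at B3LYP-D3(BJ)/def2-SVP misses that at ωB97M-V/def2-TZVP by 3.0 kcal/mol; this step is one of the 100 steps counted.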